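The alkene `[CH2:3]=[C:1](C)C(C)C` carries a methyl group and an isopropyl group on C1, and its other end, C3, is a methylene end. The peracid `[O:5]=[C:2]([O:8][OH:10])C(F)(F)F` has the trifluoromethyl group on C2. C2 also bears O5 as its carbonyl oxygen and O8, which leads on to O10, and O10 carries H10.

What does the whole step look like? Labelled, it reads `CC(C)[C:1](C)=[CH2:3].FC(F)(F)[C:2](=[O:5])[O:8][OH:10]>>CC(C)[C@:1]1(C)[CH2:3][O:10]1.FC(F)(F)[C:2]([OH:5])=[O:8]`. The step drawn here, read from left to right, is an epoxidation of an alkene by a peracid (the Prilezhaev reaction).

Which bonds change as drawn? C3-O10 and C1-O10 form, which closes the three-membered ring of `CC(C)[C@:1]1(C)[CH2:3][O:10]1`. H10-O5 forms as well, while O10-H10 and O10-O8 break. C3-C1 drops to a single bond, C2-O5 drops to a single bond, and O8-C2 rises to a double bond, which gives the acid `O=C(O)C(F)(F)F`.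

On which geometries do the energies stand? The saddle point and the minima on both sides were optimised at B3LYP-D3(BJ)/def2-SVP, and every other level here is a single point on those geometries. For the energies, here the level is B3LYP-D3(BJ)/def2-SVP in the gas phase, energies are told in electronic energy and a barrier is measured from the separated molecules, save where something else is named.

How far does the barrier of this one saddle point differ from level to level? Start with a change of basis set alone. With B3LYP-D3(BJ)/def2-SVP as the reference, B3LYP-D3(BJ)/def2-TZVP//B3LYP-D3(BJ)/def2-SVP gives a barrier, counted from the separated molecules, that is 1.3 kcal/mol higher, in electronic energy in the gas phase. Now a different functional. With B3LYP-D3(BJ)/def2-SVP as the reference, PBE0-D3(BJ)/def2-SVP//B3LYP-D3(BJ)/def2-SVP gives a barrier, counted from the separated molecules, that is 3.9 kcal/mol higher, in electronic energy in the gas phase. Then the basis set changes once more. With B3LYP-D3(BJ)/def2-SVP as the reference, PBE0-D3(BJ)/def2-TZVP//B3LYP-D3(BJ)/def2-SVP gives a barrier, counted from the separated molecules, that is 5.2 kcal/mol higher, in electronic energy in the gas phase. Two further levels remain, each with a functional and a basis set of its own. With B3LYP-D3(BJ)/def2-SVP as the reference, M06-2X/6-31G(d)//B3LYP-D3(BJ)/def2-SVP gives a barrier, counted from the separated molecules, that is 11.7 kcal/mol higher, in electronic energy in the gas phase. The remaining one is the last of the shifts. With B3LYP-D3(BJ)/def2-SVP as the reference, ωB97X-D/def2-TZVP//B3LYP-D3(BJ)/def2-SVP gives a barrier, counted from the separated molecules, that is 10.6 kcal/mol higher, in electronic energy in the gas phase.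

Where do the barriers themselves stand, in the same order of levels? The reference is a barrier that comes to 3.2 kcal/mol in electronic energy above the separated molecules at B3LYP-D3(BJ)/def2-SVP in the gas phase. Beside it stands a barrier that comes to 4.5 kcal/mol in electronic energy above the separated molecules at B3LYP-D3(BJ)/def2-TZVP//B3LYP-D3(BJ)/def2-SVP in the gas phase. Then comes a barrier that comes to 7.1 kcal/mol in electronic energy above the separated molecules at PBE0-D3(BJ)/def2-SVP//B3LYP-D3(BJ)/def2-SVP in the gas phase, and next a barrier that comes to 8.4 kcal/mol in electronic energy above the separated molecules at PBE0-D3(BJ)/def2-TZVP//B3LYP-D3(BJ)/def2-SVP in the gas phase. The calculation then has a barrier that comes to 14.9 kcal/mol in electronic energy above the separated molecules at M06-2X/6-31G(d)//B3LYP-D3(BJ)/def2-SVP in the gas phase, and finally a barrier that comes to 13.8 kcal/mol in electronic energy above the separated molecules at ωB97X-D/def2-TZVP//B3LYP-D3(BJ)/def2-SVP in the gas phase.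

What separates the two sides of the step? The reference level has a reaction energy that comes to -53.8 kcal/mol in electronic energy between the separate, relaxed molecules of the two sides at B3LYP-D3(BJ)/def2-SVP in the gas phase. Beside it stands a reaction energy that comes to -50.6 kcal/mol in electronic energy between the separate, relaxed molecules of the two sides at B3LYP-D3(BJ)/def2-TZVP//B3LYP-D3(BJ)/def2-SVP in the gas phase. Then comes a reaction energy that comes to -59.1 kcal/mol in electronic energy between the separate, relaxed molecules of the two sides at PBE0-D3(BJ)/def2-SVP//B3LYP-D3(BJ)/def2-SVP in the gas phase, and next a reaction energy that comes to -55.8 kcal/mol in electronic energy between the separate, relaxed molecules of the two sides at PBE0-D3(BJ)/def2-TZVP//B3LYP-D3(BJ)/def2-SVP in the gas phase. The list closes with a reaction energy that comes to -59.6 kcal/mol in electronic energy between the separate, relaxed molecules of the two sides at M06-2X/6-31G(d)//B3LYP-D3(BJ)/def2-SVP in the gas phase, and with a reaction energy that comes to -56.2 kcal/mol in electronic energy between the separate, relaxed molecules of the two sides at ωB97X-D/def2-TZVP//B3LYP-D3(BJ)/def2-SVP in the gas phase.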